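The step on the page is `C[N:6](C)[CH2:5]/[N:8]=[CH:9]\N>>C[N:6](C)[CH:9](N)[N:8]=[CH2:5]`. The forecaster thought of a shift of the dimethylamino group along the backbone. I read the labels. N6 starts on C5 and ends on C9. So N6-C9 forms and C5-N6 breaks. C9-N8 drops to a single bond, and C5-N8 rises to a double bond. Now I walk through the forecast one step at a time.

The forecaster pictured a tight ring of four atoms at the transition state, with N6 between C5 and C9. It reasoned that N6 would attack C9 with its lone pair, inside the one molecule. It expected positive charge to build on C5 as the bond to N6 stretched. The forecaster mistakenly thought that the amino group on C9 should ease the attack somewhat, though this π donor in fact makes C9 less electrophilic. The lone pair on N8 should support the charge on C5. The forecaster judged the ring of four atoms costly all the same. The forecaster concluded that this cost would outweigh the help and fix the barrier.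

The two ends should differ as well. The forecaster argued that the reactant would enjoy conjugation between the amino group, C9 and N8. It argued that the product would give this up. The product should lie uphill of the reactant. The transition state should then resemble the product and sit late on the path. The forecaster expected N6-C9 to be short already at that point. It expected C5-N6 to be stretched a little further.

That is the whole forecast. Now the calculation, and I start with the height of the climb. Unless something else is named, an energy here is an electronic energy at ωB97M-V/def2-TZVP on geometries from B3LYP-D3(BJ)/def2-SVP in the gas phase, and a barrier is counted from the minimum at the reactant end of the path. The calculation gives a barrier in electronic energy above the minimum at the reactant end of the path at ωB97M-V/def2-TZVP//B3LYP-D3(BJ)/def2-SVP in the gas phase that comes to 65.1 kcal/mol. The blind forecast of 36.0 kcal/mol for the barrier in electronic energy above the minimum at the reactant end of the path at ωB97M-V/def2-TZVP//B3LYP-D3(BJ)/def2-SVP in the gas phase lies 29.1 kcal/mol under the calculated value.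

For the two ends of the path I take a reaction energy in electronic energy between the minima at the two ends of the path at ωB97M-V/def2-TZVP//B3LYP-D3(BJ)/def2-SVP in the gas phase that comes to 15.7 kcal/mol.

Now the lengths, with the breaking bond to begin with. The reactant has C5-N6 measuring 1.47 Å at the reactant end of the path. The optimised saddle point has C5-N6 measuring 1.81 Å at the transition state. The forecast of 2.10 Å for C5-N6 is 0.29 Å longer than the calculated value.

Now the forming bond. The product carries N6-C9 measuring 1.48 Å at the product end of the path. In the saddle point I find N6-C9 measuring 1.72 Å at the transition state. The forecast of 1.95 Å for N6-C9 is 0.23 Å longer than the calculated value.

I need one more measure. By bond order is meant the Wiberg bond order in the IAO basis, by charge the IAO charge, at B3LYP-D3(BJ)/def2-SVP. How far has each bond come? The saddle point carries a bond order of 0.68 for N6-C9 at the transition state and a bond order of 0.59 for C5-N6. The other pair stands at a bond order of 1.10 for C9-N8 and a bond order of 1.38 for C5-N8. N6-C9 has covered 71% of the way to its product bond order, and C5-N6 has covered 40% of the way to its product bond order. N6-C9 is further along than C5-N6 at the transition state. Along the path N6-C9 changes before C5-N6. I note the course as well: along the path the bonds change in one stage. The two forming and breaking bonds have made 56% of their change in bond order on average at the transition state. As to the place of the saddle point on the path, the blind forecast that the transition state would be late does not hold: the saddle point is central.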